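`[Au+:1]<-1(<-[C:4](c2cc(nc(c2[NH2:5])-c2cnc(cc2)N2CCCCCC2)C)#[C:2]1C)<-[C:3]1N(C=CN1c1c(C)cc(cc1C)C)c1c(C)cc(cc1C)C`

Our organic partner is a pyridine ring with an amino group, N5, on one carbon and a propynyl group on the neighbouring carbon, and that alkyne sits on gold through C4 and C2. On the board we write the whole step:

`[Au+:1]<-1(<-[C:4](c2cc(nc(c2[NH2:5])-c2cnc(cc2)N2CCCCCC2)C)#[C:2]1C)<-[C:3]1N(C=CN1c1c(C)cc(cc1C)C)c1c(C)cc(cc1C)C>>[Au:1](<-[C:3]1N(c2c(cc(cc2C)C)C)C=CN1c1c(C)cc(cc1C)C)[C:4]1=[C:2]([NH2+:5]c2c1cc(C)nc2-c1cnc(cc1)N1CCCCCC1)C`

What happens here is the attack of an ortho heteroatom on an aryl alkyne bound to gold. An arrow in the drawing marks a ligand atom that lends electrons to the metal, and neighbouring carbons with arrows are held side-on as one unit. OrbMol v2 (a neural network potential) provided the energies and structures. At the start Au1 holds a dimesityl imidazolylidene carbene.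

Around the pyridine we read a methyl group on the carbon beside the ring nitrogen. On the carbon at the other side of that nitrogen, next to the amino carbon, sits a second pyridine, and its ring carbon carries an azepane ring through the azepane nitrogen. C4 joins the first pyridine, and C2 carries a methyl group. In the end structure Au1 is bonded to C3 and C4, while C4, C2 and N5 sit in a new ring fused to the pyridine, with N5 bearing its hydrogens and the positive charge. As drawn, C2-N5 forms while Au1-C2 breaks.

The drawing leaves us with questions. How far apart are C2 and N5 at the saddle, and how much of its hold on C2 has gold given up there? Does gold settle onto C4, and how much does the alkyne unit open on the way? Does the angle at gold stay wide throughout? What does the climb cost, and how far downhill does the end lie?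

We follow gold and C2 first, then the attacking nitrogen. Au1-C2 is 2.24 Å in the starting form, 2.70 Å at the top of the barrier and 3.07 Å in the final form. C2-N5 runs from 2.31 Å at the top of the barrier to 1.51 Å in the final form. Now we turn to the carbon that stays on gold. Au1-C4 passes from 2.24 Å in the starting form to 2.08 Å at the top of the barrier and to 2.04 Å in the final form. C4-C2 moves from 1.23 Å in the starting form to 1.26 Å at the top of the barrier and to 1.33 Å in the final form. We finish the geometry with the angles. The angle Au1-C4-C2 reads 106° at the top of the barrier, against 74° in the starting form and 130° in the final form. The angle C3-Au1-C4 is 175° at the top of the barrier and 176° in the final form.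

Now we write down the cost. OrbMol v2 aims to copy ωB97M-V/def2-TZVPD, and a small network trained at this level on similar steps corrected the electronic energies. The system bears a single positive charge in all, with no counterion. Numbers mean gas-phase electronic energy, measured from the starting minimum, unless said otherwise. The step asks for a climb of 11.0 kcal/mol in electronic energy to the saddle point and carries an activation barrier of 11.5 kcal/mol in free energy (298 K, one atmosphere, low modes treated after Grimme). The barrier rests on one initial conformer. The second minimum sits 11.5 kcal/mol below the first in electronic energy. The electronic energies hold no zero-point energy. The thermal terms come from the potential without the correction. In free energy at 298 K, end minus start is -7.2 kcal/mol.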